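Let us start with what the drawing shows us: `CC(C)(C)O[C:1]([CH2:9][CH2:6][CH:4]=[CH2:5])=[CH2:2]>>CC(C)(C)O[C:1](=[CH2:9])[CH2:2][CH2:5][CH:4]=[CH2:6]`. C1 carries a tert-butoxy group through its oxygen, it is doubly bonded to the methylene C2, and it is singly bonded to the methylene C9. C9 is joined to a second methylene, C6, and C6 leads on to the vinyl unit made of C4 and the terminal C5. On the product side C5-C2 is the new bond. C6-C9 breaks. C9-C1 rises to a double bond while C1-C2 drops to a single bond. On the other arm, C4-C6 rises to a double bond and C5-C4 drops to a single bond. If we strip the labels, reactant `C=CCCC(=C)OC(C)(C)C` and product `C=CCCC(=C)OC(C)(C)C` are written the same way. At the transition state the reacting atoms form a ring of six atoms, and its shape is boat.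

What would one say with the structures alone? The forecaster reasoned that a step whose product is the same compound as its reactant should have a mirror-symmetric landscape. It reasoned that the making of one bond would then be matched by the loss of the other, so the two bonds were expected to change together. The saddle point was expected to sit centrally for the same reason. The forecaster pictured both bonds changing in the same stretch, so the path should run in one stage through one transition state. On the height, the forecaster argued that the boat arrangement would cost extra energy, and it thought that the alkoxy group on C1 would give a little of that back.

Now we walk along the computed path. Two conventions go on the board beforehand: energies are given in electronic energy at B3LYP-D3(BJ)/def2-SVP in the gas phase, unless something else is named, and a barrier is counted from the minimum at the reactant end of the path; and charges are IAO charges and bond orders are Wiberg bond orders in the IAO basis.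

We begin at the reactant end and look at the gap between the two terminal carbons and at the bond between the two saturated ones: at 5% of the stretch of the path in which the bonds change the electronic energy at B3LYP-D3(BJ)/def2-SVP in the gas phase is 17.8 kcal/mol above the minimum at the reactant end of the path, with C5-C2 at 2.60 Å (bond order 0.05), C6-C9 at 1.63 Å (0.92).

Where is the top? In the calculation the transition state lies at 50% of the stretch of the path in which the bonds change. Regarding that location, the blind forecast that the transition state would be central holds: judged by how far the bond changes have come, the transition state is central. The climb itself comes out as a barrier in electronic energy above the minimum at the reactant end of the path at B3LYP-D3(BJ)/def2-SVP in the gas phase that comes to 37.7 kcal/mol. Beside it, on the same geometries, stands a barrier in electronic energy above the minimum at the reactant end of the path at ωB97M-V/def2-TZVP//B3LYP-D3(BJ)/def2-SVP in the gas phase that comes to 43.7 kcal/mol. For the height, then, the blind forecast of 40.0 kcal/mol for the barrier in electronic energy above the minimum at the reactant end of the path at B3LYP-D3(BJ)/def2-SVP in the gas phase came out 2.3 kcal/mol too high.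

How do the two sigma bonds share the stretch? The calculation finds that C5-C2 is half changed at 53% of the stretch of the path in which the bonds change, and that C6-C9 is half changed at 48% of that stretch. As for the sequence, the blind forecast that the two bonds would change together along the path is left without a verdict here.

Next we go to the product end and look at the same two distances again: at 100% of the stretch of the path in which the bonds change the electronic energy at B3LYP-D3(BJ)/def2-SVP in the gas phase is 14.4 kcal/mol above the minimum at the reactant end of the path, with C5-C2 at 1.62 Å (bond order 0.93), C6-C9 at 2.62 Å (0.04).

What remains is how many stages the path has. The blind forecast that the path would run in one stage holds: the path has a single stage.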